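The bonds to be made and broken can be taken from the atom labels of the drawn reaction: `C=CC[N+:3](=[CH2:9])[O-:6].CCO[C:1]#[CH:4]>>C=CC[N:3]1[CH2:9][CH:4]=[C:1](OCC)[O:6]1`. As drawn, from left to right, this step is a 1,3-dipolar cycloaddition of a nitrone to an alkyne. Two bonds have to be made, C9-C4 and O6-C1, and none has to be broken outright. C9-N3 drops to a single bond, and C4-C1 drops to a double bond. The N3-O6 link is drawn as a single bond on both sides of the arrow.

The nitrone is `C=CC[N+:3](=[CH2:9])[O-:6]`. Its centre is N3, which carries the formal positive charge and has three neighbours: C9 through a double bond, O6 through a single bond, and the methylene carbon of the allyl group. O6 carries the formal negative charge. C9 is a methylene end with two hydrogens and no substituent. The carbon-carbon double bond of the allyl group is drawn unchanged in the product, and none of its atoms carries a label.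

The alkyne is `[CH:4]#[C:1]OCC`, a terminal alkyne with an ethoxy group. C1 carries the ethoxy oxygen and C4 carries one hydrogen, which makes the two ends of the triple bond different. As drawn, C9 joins the hydrogen-bearing end and O6 joins the ethoxy-bearing end.

What is new in the product `C=CC[N:3]1[CH2:9][CH:4]=[C:1](OCC)[O:6]1` is a five-membered ring of N3, C9, C4, C1 and O6, with both formal charges gone. N3 is a neutral ring nitrogen bearing the allyl group, and C1 bears the ethoxy group and the ring oxygen.

Geometries from B3LYP-D3(BJ)/def2-SVP; on them electronic energies in the gas phase, barriers from the separated molecules. This step's barrier reads 10.8 kcal/mol at M06-2X/def2-TZVP and 9.9 kcal/mol at ωB97M-V/def2-TZVP, a move by -0.9 kcal/mol. Eight of ten of the 194 steps of its class computed alike show a move between -1.9 kcal/mol and -0.8 kcal/mol, with a median of -1.2 kcal/mol: this step lies inside that span. The barrier at M06-2X/def2-TZVP with the class's median added came within 0.7 kcal/mol of the barrier at ωB97M-V/def2-TZVP in eight of ten or more of these steps: allow for as much on a next step of the class. Held against this step: the sum, 9.6 kcal/mol, lies 0.3 kcal/mol from the barrier at ωB97M-V/def2-TZVP, 9.9 kcal/mol: inside the allowance.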